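`[H]/[N:1]=[C:9](/N)N(C)C[CH:5]([NH2:6])[CH3:2]`

Let us trace the ring in which the bonds change. We start at N1, go to C9, across to C2, on to C5, then N6, then H6, and from H6 we are at N1 again. At the saddle point these reacting atoms form a ring of six atoms. Here is the whole step, with labels: `[H]/[N:1]=[C:9](/N)N(C)C[CH:5]([NH2:6])[CH3:2]>>[H]/[N:6]=[CH:5]/CN(C)[C:9](N)([NH2:1])[CH3:2]`.

What do the drawn structures tell us? In the reactant `[H]/[N:1]=[C:9](/N)N(C)C[CH:5]([NH2:6])[CH3:2]`, the methyl carbon C2 hangs on C5, and C5 also carries the amino nitrogen N6 with its hydrogen H6. At the other end of the chain, C9 is doubly bonded to N1. In the product `[H]/[N:6]=[CH:5]/CN(C)[C:9](N)([NH2:1])[CH3:2]` the methyl group has changed places. C5-C2 breaks and C2-C9 forms. The hydrogen travels the other way round: N6-H6 breaks and N1-H6 forms. C5-N6 rises to a double bond, and C9-N1 drops to a single bond. Two bonds break, two bonds form, and a double bond changes ends.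

A methyl group handed from one carbon to another, with a hydrogen handed from one nitrogen to another in the same step. How high is the barrier for that? And how far does the answer depend on the level that we ask? We need a convention for the energies here: the level is B3LYP-D3(BJ)/def2-SVP in the gas phase and the energies are given in electronic energy, unless something else is named; a barrier is counted from the minimum at the reactant end of the path. The saddle point and the minima on both sides were optimised at that level, and each further level is a single point on those geometries.

We take the shifts one by one, starting with the level whose name differs from the geometry's own only by the dispersion term. There, in electronic energy in the gas phase, the change from B3LYP-D3(BJ)/def2-SVP to B3LYP/def2-SVP//B3LYP-D3(BJ)/def2-SVP raises the barrier, counted from the minimum at the reactant end of the path, by 2.7 kcal/mol. Next we write up a level with a new name in both parts, where in electronic energy in the gas phase, the change from B3LYP-D3(BJ)/def2-SVP to M06-2X/def2-TZVP//B3LYP-D3(BJ)/def2-SVP raises the barrier, counted from the minimum at the reactant end of the path, by 6.6 kcal/mol. For the remaining level on our board, in electronic energy in the gas phase, the change from B3LYP-D3(BJ)/def2-SVP to ωB97M-V/def2-TZVP//B3LYP-D3(BJ)/def2-SVP raises the barrier, counted from the minimum at the reactant end of the path, by 5.8 kcal/mol.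

Now we write the barriers themselves beneath the shifts, in the same order of levels. For this methyl and hydrogen exchange, on the geometries optimised at B3LYP-D3(BJ)/def2-SVP, the saddle point's and those of the minima on both sides, the barrier in electronic energy above the minimum at the reactant end of the path in the gas phase comes to 80.1 kcal/mol at B3LYP-D3(BJ)/def2-SVP, 82.8 kcal/mol at B3LYP/def2-SVP, 86.7 kcal/mol at M06-2X/def2-TZVP and 85.9 kcal/mol at ωB97M-V/def2-TZVP.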